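Faced with `Oc1c2c(ccc1-c1c(c(co1)C)[C@@]([O-:3])([NH2+:2]CCC)OCC(F)(F)F)CCC2.c1ccc[nH:6][c:4]1=[O:9]>>c1(c(c(co1)C)[C@@]([NH:2]CCC)(OCC(F)(F)F)[OH:3])-c1c(O)c2c(CCC2)cc1.c1cc[n:6][c:4](c1)[OH:9]`, the forecaster thought of the pyridone as a bridge across the substrate. It pictured the pyridone giving H6 to O3 while O9 would take H2 from N2.

The step is a proton relay by way of 2-pyridone which converts a zwitterionic tetrahedral adduct into the neutral one. The substrate carries a positive charge on N2 and a negative charge on O3, and both atoms sit on one tetrahedral carbon. That carbon also bears the trifluoroethoxy group and the furan ring. As drawn, O3-H6 and H2-O9 form, N2-H2 and N6-H6 break, and O9-C4 turns into a single bond.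

How high should the barrier be? The forecaster reasoned that the charge-separated substrate would lie high in energy. It expected the adjacent charges on N2 and O3 to strongly favour neutralization. The forecaster concluded that the driving force would be large. It reasoned that the barrier would be mostly the cost of organizing the relay.

Which proton should have moved more at the transition state? The forecaster thought the trifluoroethoxy group would temper the basicity of O3 somewhat, but O3 should remain the strongest base present. It expected O3 to pull H6 first, because O3 should be a much stronger base than the carbonyl oxygen is an acceptor. The forecaster judged the ammonium a fairly weak acid next to protonated pyridone, so H2 should respond only as pyridonate character develops on O9. N6-H6 should be clearly stretched at the saddle point, and H2-O9 should remain long there.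

What does the calculation give for the barrier? The source of both geometries and energies is OrbMol v2, which is a neural network potential. Barriers start from the path's first minimum, as gas-phase electronic energy, unless noted; in that minimum the molecules form one complex. This step has a barrier of 6.1 kcal/mol. The blind forecast of 3.0 kcal/mol for the barrier lies 3.1 kcal/mol under the calculated value. For the balance of the step there is a reaction energy that comes to 0.0 kcal/mol from start to end of the path, the products lying together as one complex. At this level, and from complex to complex, the driving force is smaller than the forecaster expected. The barrier comes from one initial conformer.

What of H6? Around this atom the optimised structures show an N6-H6 length of 1.04 Å at the path's reactant end and an N6-H6 distance of 1.13 Å at the transition state. The forecast of 1.30 Å for N6-H6 is 0.17 Å longer than the calculated value. At O3 the structures show O3-H6 of length 1.41 Å at the transition state and an O3-H6 distance of 1.00 Å at the product end of the path. The bond orders are Wiberg values, taken from GFN2-xTB. The saddle point carries an N6-H6 bond order of 0.64 at the saddle and an O3-H6 bond order of 0.25.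

And H2? Its bond to N2 comes out with N2-H2 measuring 1.05 Å at the reactant end of the path and an N2-H2 distance of 1.46 Å in the transition state. Set beside the other breaking bond, N2-H2 at the saddle point, 1.46 Å, is longer than N6-H6, 1.13 Å. The saddle point has an N2-H2 bond order of 0.26 at the saddle. At C4 the same structure holds an O9-C4 bond order of 1.28. The new bond to H2 shows an H2-O9 bond order of 0.60. Its lengths are an H2-O9 distance of 0.99 Å at the product end of the path and an H2-O9 distance of 1.09 Å at the saddle. The guess of 1.45 Å for H2-O9 is 0.36 Å longer than the calculated value. The guess that H6 would move first does not hold, as H2 has moved further at the saddle. The potential was fitted to ωB97M-V/def2-TZVPD. A shift fitted to DFT on similar steps lowered the energy of the saddle point by three tenths of a kcal/mol.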